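Start with what hangs on the reacting carbons in `c1ccc(O[C@@H:8]([CH2:3][CH:2]=[CH2:6])[CH:9]=[CH2:1])cc1`. C8 is the busy one: it carries the phenoxy oxygen, a hydrogen, the vinyl group made of C9 and C1, and the methylene C3. C3 leads on to the second vinyl group, C2 and C6. Both alkene ends, C1 and C6, are plain methylene carbons with nothing else on them. The six labelled carbons make one open chain from C1 to C6.

To reach `c1ccc(O/[CH:8]=[CH:9]/[CH2:1][CH2:6][CH:2]=[CH2:3])cc1`, that chain has to be rewired. C6-C1 forms between the two alkene ends. C3-C8 breaks in the middle of the chain. C8-C9 rises to a double bond, now directly next to the oxygen, and C2-C3 rises to a double bond at the new chain end. C9-C1 drops to a single bond. C6-C2 drops to a single bond. At the transition state the reacting atoms form a ring of six atoms, in the boat shape.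

What would one say from the drawings alone? The forecaster reasoned that the oxygen on C8 should steady whatever partial radical or cationic character builds up there as the carbon-carbon bond stretches. It expected bond breaking to run ahead of bond making for that reason. The forecaster judged the step to be clearly downhill, since the oxygen lone pair would end up conjugated with the new double bond. That should pull the transition state toward the reactant side, yet the forecaster thought that shifts of this kind keep both partial bonds at intermediate lengths, so its guess was a central one. For the barrier the forecaster reasoned from a parent chair value, which it expected the oxygen to lower a little, and it expected the boat shape to add a penalty on top. It expected one saddle point and no intermediate.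

Now the path itself, from the reactant end. Two conventions come before any value. For the energies, the level is B3LYP-D3(BJ)/def2-SVP in the gas phase and the energies are given in electronic energy, unless something else is named; a barrier is counted from the minimum at the reactant end of the path. For the bonding, the charges are IAO charges and the bond orders are of Wiberg's kind, in the IAO basis.

The place to look at the start is the gap between the two methylene ends and the bond next to the oxygen: at 2% of the stretch of the path in which the bonds change the electronic energy at B3LYP-D3(BJ)/def2-SVP in the gas phase is 17.0 kcal/mol above the minimum at the reactant end of the path, with C6-C1 at 2.72 Å (bond order 0.02), C3-C8 at 1.69 Å (0.88).

Where does the top of the hill sit? In the calculation, the transition state lies at 51% of the stretch of the path in which the bonds change. On that location: the blind forecast that the transition state would be central holds: judged by how far the bond changes have come, the transition state is central. The climb to it comes out as a 37.6 kcal/mol barrier in electronic energy above the minimum at the reactant end of the path at B3LYP-D3(BJ)/def2-SVP in the gas phase. With the second functional on the same geometries the result is a 46.3 kcal/mol barrier in electronic energy above the minimum at the reactant end of the path at ωB97M-V/def2-TZVP//B3LYP-D3(BJ)/def2-SVP in the gas phase. The blind forecast of 37.0 kcal/mol for the barrier in electronic energy above the minimum at the reactant end of the path at B3LYP-D3(BJ)/def2-SVP in the gas phase lies 0.6 kcal/mol under the calculated value and counts as a hit.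

How do the two carbon-carbon bonds stand at the top? The computed bond orders say that C3-C8 is further along than C6-C1 at the transition state. Followed along the path, C3-C8 reaches half of its change at 42% of the stretch of the path in which the bonds change, and C6-C1 reaches half of its change at 60% of that stretch. As for the sequence, the blind forecast that C3-C8 would change before C6-C1 along the path has the numbers leaning in its favour: they put C3-C8 ahead, though not by enough on every measure for a firm call.

Past the top, the same two distances are again the thing to watch: at 75% of the stretch of the path in which the bonds change the electronic energy at B3LYP-D3(BJ)/def2-SVP in the gas phase is 29.6 kcal/mol above the minimum at the reactant end of the path, with C6-C1 at 1.99 Å (bond order 0.71), C3-C8 at 2.50 Å (0.11).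

What remains is the overall form of the profile, where the blind forecast that the path would run in one stage holds: the path runs in one stage.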